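Which bonds have to be made and which have to change in the step `C[C:6]#[N+:2][O-:4].CC(=O)/[CH:7]=[CH:1]/C(F)(F)F>>CC(=O)[C@@H:7]1[C:6](C)=[N:2][O:4][C@H:1]1C(F)(F)F`? The step drawn here, read from left to right, is a 1,3-dipolar cycloaddition of a nitrile oxide to an alkene.

Two bonds have to be made, C6-C7 and O4-C1, and no bond breaks outright. Of the multiple bonds as drawn, C6-N2 drops from a triple to a double bond and C7-C1 drops to a single bond.

One molecule is `C[C:6]#[N+:2][O-:4]`. Its three reacting atoms are C6, N2 and O4, in that sequence. C6 carries a methyl group and is joined to N2 by the triple bond. N2 bears a formal positive charge and O4, at the end of the chain, a formal negative charge, and the molecule as a whole is neutral. C6 and O4 are the two ends that take up new bonds.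

The other molecule is the alkene `CC(=O)/[CH:7]=[CH:1]/C(F)(F)F`. Its double bond is C7-C1, drawn trans. C7 carries an acetyl group and one hydrogen; C1 carries a trifluoromethyl group and one hydrogen. The two molecules are paired in one way as drawn: the carbon end of the nitrile oxide goes to the carbon with the acetyl group, and the oxygen end goes to the carbon with the trifluoromethyl group.

The product `CC(=O)[C@@H:7]1[C:6](C)=[N:2][O:4][C@H:1]1C(F)(F)F` has a new ring of five atoms, made of C6, N2, O4, C1 and C7. N2 and O4 now bear no formal charge, and C7 and C1 are drawn as stereocentres, each with its hydrogen and its group.

Counted from the separated molecules; in this class two molecules meet at the saddle point; all at B3LYP-D3(BJ)/def2-SVP in the gas phase, the geometries and harmonic frequencies too. The energy that vibrations keep at absolute zero, the zero-point energy, differs between starting point and saddle point: that difference is added. This reaction's barrier: 3.8 kcal/mol in electronic energy, 5.0 kcal/mol with zero-point energy; the correction is +1.2 kcal/mol. In the 1,460 reactions counted for this class the median correction is +0.8 kcal/mol, four in five from +0.2 kcal/mol to +1.2 kcal/mol. A margin of 0.6 kcal/mol around the electronic barrier plus 0.8 kcal/mol took in at least four in five of these reactions: keep it for a further reaction. For this reaction the sum is 4.6 kcal/mol, the computed barrier 5.0 kcal/mol: a gap of 0.4 kcal/mol, inside the margin.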